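In `N#CC[N:2]=[N+:6]=[N-:8].COC[C:4]#[C:5]C>>COC[c:4]1[n:2](CC#N)[n:6][n:8][c:5]1C`, two bonds have to be made, N2-C4 and N8-C5, and they join the two ends of the azide to the two carbons of the alkyne. The step drawn here, read from left to right, is a 1,3-dipolar cycloaddition of an azide to an alkyne. The azide `N#CC[N:2]=[N+:6]=[N-:8]` holds a chain of three nitrogens, N2, N6 and N8, with the formal positive charge on the middle nitrogen N6 and the formal negative charge on the terminal N8. N2, at the other end of the chain, carries a methylene group, and that methylene bears a cyano group. The alkyne `C[C:5]#[C:4]COC` is internal, with its triple bond between C4 and C5. C4 carries a methoxymethyl group and C5 a methyl group. N2 meets the carbon with the methoxymethyl group, and N8 meets the carbon with the methyl group. The new ring of `COC[c:4]1[c:5](C)[n:8][n:6][n:2]1CC#N` is a triazole of five members: N2, N6, N8, C5 and C4. The formal charges of the azide are gone from it, and C4-C5, drawn as a triple bond in the alkyne, is now a ring bond. Gas phase, electronic energies, barriers from the complex of the two partners; the geometries come from B3LYP-D3(BJ)/def2-SVP. +3.0 kcal/mol: by so much this step's barrier moves from B3LYP-D3(BJ)/def2-SVP, 21.9 kcal/mol, to ωB97M-V/def2-TZVP, 24.9 kcal/mol. Its class, 34 steps computed alike, has a median of +3.9 kcal/mol for that change, with eight of ten from +3.1 kcal/mol to +5.0 kcal/mol: this step lies under the lower end of that span. For a next step of this class computed alike: add the class's median to the barrier at B3LYP-D3(BJ)/def2-SVP and allow for 1.1 kcal/mol: in eight of ten or more of these steps the sum lay that near the barrier at ωB97M-V/def2-TZVP. On this step itself the barrier at B3LYP-D3(BJ)/def2-SVP lies 3.0 kcal/mol from the one at ωB97M-V/def2-TZVP; the median added brings it to 25.8 kcal/mol, 0.9 kcal/mol away: within the allowance; the allowance is the longer of the span's two sides from the median, so a step beyond the end nearer the median can still lie within the allowance. The 34 steps counted include this step.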